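What are the barrier of the step `c1c([C@@H]2[C@@H](C[C@:5](OCC(F)(F)F)([O-:2])[NH2+:3]CCC)C2(Cl)Cl)ccc(OCCc2nc3NCCCc3cc2)c1.[c:7]1(cccc[nH:1]1)=[O:11]>>C(CC)[NH:3][C@@:5]([OH:2])(C[C@H]1C(Cl)(Cl)[C@@H]1c1ccc(cc1)OCCc1ccc2c(NCCC2)n1)OCC(F)(F)F.c1cc[c:7]([n:1]c1)[OH:11]` and the lengths of O2-H1 and N1-H1 at its transition state?

At first sight of the structures the forecaster pictured the pyridone working with both of its ends at once. N1 would hand H1 to O2, and O11 would take H3 from N3. The forecaster reasoned that the separated charges on the substrate would be costly in the gas phase. It argued that the trifluoroethoxy group should temper the alkoxide at O2 only slightly. O2 should remain a strong base, and N3 should remain a strong acid. The forecaster concluded that the barrier should come only from tightening the ring of partners and moving the protons within it. The forecaster reasoned that H1 should move first because O2 would be the strongest base present and N1-H1 would be fairly acidic. It pictured H1 past the centre of its transfer at the transition state, closer to O2 than to N1. It assumed that a bond from oxygen to hydrogen would be inherently short and that the charge would drive the proton toward O2. It guessed one value for the barrier and one for each of N1-H1 and O2-H1.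

As drawn, C5 of the substrate carries O2 with its formal negative charge, N3 with its formal positive charge, the trifluoroethoxy group and a methylene group. That methylene group stands on a three-membered ring with two chlorine atoms on one carbon. In the pyridone, C7 bears O11 and N1 carries H1. Two bonds form, O2-H1 and H3-O11, and two break, N3-H3 and N1-H1.

What happens here is a proton relay via 2-pyridone that turns a zwitterionic tetrahedral adduct into the neutral form.

OrbMol v2 (a neural network potential) supplied both geometries and energies.

The measure is gas-phase electronic energy, from the minimum on the reactant side; in that minimum the molecules form one complex.

Energy is the first thing to settle, and the step has a reaction energy of -3.5 kcal/mol between the path's two minima, the products staying together as one complex.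

The climb comes out as a 4.6 kcal/mol barrier, and the blind guess of 3.0 kcal/mol for the barrier ended up 1.6 kcal/mol too low. The barrier starts from a single arrangement and conformer of the partners, and a lower one is not ruled out.

Now the geometry. In the reactants H3 stands on N3 and H1 on N1, and in the products the former H3 stands on O11 and the former H1 on O2. The optimised structures give N3-H3 of length 1.05 Å at the path's start and N1-H1 at 1.05 Å at the path's start. The matching figures for the new bonds are O2-H1 at 0.99 Å at the path's end and H3-O11 at 1.00 Å in the path's last minimum.

For H3, the saddle point has N3-H3 at 1.13 Å at the transition state and H3-O11 at 1.41 Å at the saddle.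

Bond orders are of Wiberg's kind, computed with GFN2-xTB.

The two bonds to H3 show an N3-H3 bond order of 0.64 at the transition state and an H3-O11 bond order of 0.24. The two bonds to H1 show an N1-H1 bond order of 0.39 and an O2-H1 bond order of 0.48. The two carbon-oxygen bonds stand at an O2-C5 bond order of 1.14 and an O11-C7 bond order of 1.35.

The lengths asked for close the answer. For the bond that H1 gives up, the computed structure shows N1-H1 measuring 1.33 Å at the saddle, and the guess of 1.32 Å for N1-H1 ended up 0.01 Å too short. On the oxygen side of H1, the transition state shows O2-H1 of length 1.17 Å at the saddle point, and the forecast of 1.16 Å for O2-H1 turned out 0.01 Å too short. The potential approximates ωB97M-V/def2-TZVPD. The energy of the saddle point was lowered by three tenths of a kcal/mol, a shift fitted to DFT on related steps. The electronic energies hold no zero-point energy, while a hydrogen moves in this step.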